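Let us put the step on the board: `c1ccc(cc1)C[N:9]([C@H]1C[C@H](c2c3cc(ccc3[nH]c2)C#N)CC1)C.[CH3:6][Br:5]>>c1c(cc2c(c1)[nH]cc2[C@H]1C[C@H]([N+:9](C)(Cc2ccccc2)[CH3:6])CC1)C#N.[Br-:5]`. N9 carries three groups: a methyl group, a benzyl group and a ring carbon. That ring has five carbons and bears an indole with a cyano group on its benzene ring. C6 carries three hydrogens and Br5. In the product N9 carries four carbons and a positive formal charge, and Br5 stands alone as bromide. Between the two sides, N9-C6 forms and C6-Br5 breaks.

As drawn, the step is a displacement of halide from an alkyl halide by a tertiary amine.

We want the height of the saddle point between these two sides. Which kind of energy do we quote, and from which zero do we count? Let us fix a convention: the measure is gas-phase electronic energy, from the isolated molecules, unless said otherwise. Both geometries and energies were obtained with OrbMol v2, a neural network potential. For the saddle point the calculation yields a barrier of 22.1 kcal/mol, in electronic energy, above the separated molecules. A single initial conformer underlies the barrier.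

Now we leave the bare electronic energy and turn to the free energy. The treatment of low modes after Grimme places each vibration's entropy between that of a harmonic oscillator and that of a free rotor, closer to the rotor the softer the vibration, while zero-point energy and enthalpy stay harmonic. The barrier counted from the separated molecules rises by 13.6 kcal/mol as free energy (298 K and 1 atm, low modes treated after Grimme) is used instead of electronic energy. The saddle point then stands at a barrier of 35.7 kcal/mol, in free energy, above the isolated molecules.

The zero comes next, and with two reactants we have two candidates. From the complex of both partners the electronic barrier is 3.0 kcal/mol higher than from the separated molecules. Back in electronic energy, the saddle point carries a barrier of 25.1 kcal/mol, in electronic energy, above the complex of the two partners. In free energy, the same zero gives a barrier of 28.6 kcal/mol, in free energy, above the complex of both partners. The potential imitates ωB97M-V in def2-TZVPD.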